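`N#C[C:5](C#N)=[CH:6][CH2:2][N:9]=[N+:8]=[N-:3]>>N#C[C:5](C#N)([CH:6]=[CH2:2])[N:3]=[N+:8]=[N-:9]`

`CC(=O)OC[C:5](COC(C)=O)=[CH:6][CH2:2][N:9]=[N+:8]=[N-:3]>>CC(=O)OC[C:5](COC(C)=O)([CH:6]=[CH2:2])[N:3]=[N+:8]=[N-:9]`

Read from left to right, both reactions drawn here are of one class: each is a [3,3]-sigmatropic shift of an allylic azide (Winstein rearrangement).

One change between the two drawings: C5 carries two cyano groups in the cyano member and two acetoxymethyl groups in the acetoxymethyl member. Each cyano group is tied to C5 through its carbon, each acetoxymethyl group through its methylene carbon, whose oxygen carries an acetyl group. Everything else in the two reactants is shared.

Walking along the chain: C5 is double-bonded to C6, C6 holds one hydrogen and is single-bonded to C2, and C2 is a methylene carrying the azide through N9. The azide runs N9, N8, N3, with N8 the central nitrogen, positive as drawn, and N3 the free end, negative as drawn.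

The bond changes are the same in both reactions: N3-C5 forms and N9-C2 breaks. In the carbon chain, C2-C6 rises to a double bond and C6-C5 drops to a single bond.

Worth keeping straight: the changed groups sit directly on C5, an atom that gains a bond, and it is the atom that receives the azide.

Products: in each, C5 holds four substituents, namely the azide through N3, a vinyl group made of C6 and C2, and the two cyano or two acetoxymethyl groups. N9 is now the free end of the azide, negative as drawn, and C2 is a terminal methylene. Each product is an isomer of its reactant.

Every barrier below is computed at B3LYP-D3(BJ)/def2-SVP in the gas phase; one set of geometries, from B3LYP-D3(BJ)/def2-SVP, serves both kinds of energy, and the harmonic frequencies come from there too; gaps of 1.0 kcal/mol or less are left uncalled; both members' barriers are counted from the reactant at its lowest located minimum; for the free energies every molecule counts as an ideal gas at 1 atm and 298.15 K.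

For the cyano member the barrier in electronic energy is 32.3 kcal/mol, for the acetoxymethyl member it is 24.0 kcal/mol, a gap of 8.3 kcal/mol with the acetoxymethyl member as the lower.

In free energy the barrier is 32.3 kcal/mol for the cyano member and 23.8 kcal/mol for the acetoxymethyl member; the acetoxymethyl member's is the lower by 8.5 kcal/mol.

Going from electronic energy to free energy, the barrier of the cyano member moves by 0.0 kcal/mol, that of the acetoxymethyl member by -0.2 kcal/mol; the acetoxymethyl member's barrier less the cyano member's makes a gap of -8.3 kcal/mol before the change and of -8.5 kcal/mol after, a move of 0.2 kcal/mol.

For the 107 pairs counted in this class, which 83 reactions make up, a gap moves by 0.3 kcal/mol in the median where a barrier moves by 0.1 kcal/mol (sizes alone), and by 0.6 kcal/mol or less in eight pairs of ten; the order that is called in electronic energy, in 93 pairs, stands in free energy in 88, is turned round in none and is too close to call in 5; this pair is among those counted.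

If a further pair of this class is in question, carry the gap over from electronic energy to free energy unchanged and allow 0.6 kcal/mol, which covers eight cases of ten; a single barrier moves no further here than a gap: 0.1 kcal/mol in the median against 0.3 kcal/mol; none of these numbers says how accurate the harmonic treatment is.

With 0.2 kcal/mol, the move of this pair's gap lies within the allowance of 0.6 kcal/mol; the pair's order holds: the acetoxymethyl member has the lower barrier in electronic energy and in free energy.

How often such an estimate holds was counted on some computed cases of the class; for further cases it may hold less often.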